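`C[C:6](=O)[OH:4].C[C:3](N)=[CH2:1]`

On C6 of acetic acid, `C[C:6](=O)[OH:4]`, sit a methyl group, a carbonyl oxygen and the hydroxyl oxygen O4; on C3 of the enamine `[CH2:1]=[C:3](C)N` sit a methyl group and an amino group, and C3 is double-bonded to the methylene end C1. The step as drawn is `C[C:6](=O)[OH:4].C[C:3](N)=[CH2:1]>>C[C:6](=O)[C@@:3](C)(N)[CH2:1][OH:4]`. A class here gathers steps in which the same bonds change; in this step a carbon-carbon bond forms, a carbon-oxygen bond forms, a carbon-oxygen bond breaks and a carbon-carbon double bond becomes a single bond; its fellow members are steps that start from two molecules, from a public data set, recomputed here. In the steps of one class the same bonds change and the same ones share an atom; the members have at most 10 non-hydrogen atoms. Two new bonds link the molecules: C6-C3 forms between the carbonyl carbon of the acid and the amino-bearing carbon of the enamine, and O4-C1 forms between the hydroxyl oxygen and the methylene end. The C6-O4 bond breaks, and C3-C1 drops to a single bond. At the saddle point C6, C3, C1 and O4 form a ring of four atoms. In the product `C[C:6](=O)[C@@:3](C)(N)[CH2:1][OH:4]`, C3 is a stereocentre with four different groups: the acetyl group, the methyl group, the amino group and the hydroxymethyl carbon C1, which now bears O4 with its hydrogen. Barriers from the separated molecules, in electronic energy, in the gas phase, on geometries optimised at B3LYP-D3(BJ)/def2-SVP. This step's barrier reads 68.1 kcal/mol at B3LYP/def2-SVP and 61.3 kcal/mol at B3LYP-D3(BJ)/def2-SVP, a move by -6.8 kcal/mol. Among the 179 steps of its class computed alike the median move is -6.4 kcal/mol; between -8.1 kcal/mol and -5.2 kcal/mol lie eight of ten: this step lies inside that span. The barrier at B3LYP-D3(BJ)/def2-SVP of a next step computed alike is estimated by its barrier at B3LYP/def2-SVP with the class's median added, give or take 1.7 kcal/mol: of the steps counted, eight of ten or more bear that out. Left as it stands, this step's 68.1 kcal/mol at B3LYP/def2-SVP lies 6.8 kcal/mol from its barrier at B3LYP-D3(BJ)/def2-SVP; with the median added the sum reads 61.7 kcal/mol and misses by 0.4 kcal/mol: within the allowance. The 179 steps counted include this step.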